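`CN1CCc2nc(C(=O)N[C@@H]3C[C@@H:2]([C:6](=[O:3])[N:4]([CH3:1])[CH3:5])CC[C@@H]3NC(=O)c3cn4ccc(Cl)cc4n3)sc2C1`

At the chlorine end of the drawing stands an imidazopyridine, whose ring carbon next to the bridging nitrogen's partner carries an amide carbonyl. The nitrogen of that amide joins a cyclohexane ring, and the adjacent ring carbon bears another amide, which leads out to a thiazole fused to a saturated ring with a methylated nitrogen. One methylene along from the carbon bearing the thiazole amide lies ring carbon C2, which holds carbonyl carbon C6. C6 carries O3 and N4, and N4 carries the methyls C1 and C5. The bond C6-N4 is the moving part. The step is a turn around the carbon-nitrogen bond in a tertiary amide. In the form it leaves C5 stands on the side of O3, and in the form it reaches C1 does. The source of the energies and structures is a neural network potential named OrbMol v2.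

The forecaster took C6-N4 for a bond with partial double-bond character, the nitrogen lone pair donating into the carbonyl, and reasoned that turning the dimethylamino group out of the amide plane removed that donation, leaving a barrier that was essentially lost resonance offset by any steric relief. The two methyls swapped places, so start and end were judged almost equal, differing only through the distant asymmetric surroundings. Against a simple dimethyl amide the barrier was pared down a little, for the branched carbon C2 pressed on the methyl facing away from O3 in the starting minimum, and that strain was taken to ease at the saddle, where the methyls stood above and below the amide plane. A small opposing effect was allowed from the neighbouring secondary amide hydrogens, which could bond to O3 in a folded minimum and lose that contact as O3 grew less electron-rich at the saddle. The remote heteroaromatic groups were treated as spectators. At the saddle, N4 was pictured as pyramidalized, its lone pair no longer feeding the carbonyl, with C6-N4 stretched toward a single bond and C6-O3 slightly shortened.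

The calculation then tested this picture. The potential stands in for ωB97M-V with def2-TZVPD. C6-N4 moves from 1.37 Å through 1.45 Å in the transition state to 1.37 Å. For the axis at the transition state the guess, 1.45 Å, equals what was computed. C6-O3 is 1.22 Å in the form it leaves, 1.20 Å in the transition structure and 1.22 Å in the form it reaches. At the transition state C6-C2 measures 1.51 Å; it is 1.53 Å in the form it leaves and 1.53 Å in the form it reaches. The turn of the methyls appears in the torsions. The torsion O3-C6-N4-C1 reads 63° at the saddle point, against about -175° in the form it leaves and about -5° in the form it reaches. The torsion O3-C6-N4-C5 passes from about 0° in the form it leaves to -58° at the transition state and to about -165° in the form it reaches. At the transition state both groups on N4 lean toward O3, one on each face of the carbonyl plane. The total of the bond angles around N4 reads about 330° at the transition state, against 360° in the form it leaves and 357° in the form it reaches. Energies are gas-phase electronic energy, counted from the starting minimum. The calculation locates a saddle point 13.5 kcal/mol above the start. The path began from a single starting conformer. The guess for the barrier, 15.5 kcal/mol, came out 2.0 kcal/mol too high. End minus start is 0.0 kcal/mol, too little to call one the lower. Only one of the two ways over the top was computed.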